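`C[N:9]=[N+:6]=[N-:3].COC(=O)[C:8]#[C:2]C(F)(F)F`

I start with the bonds. N9-C8 forms. N3-C2 forms. Nothing is marked as breaking. The partners are `CN=[N+]=[N-]` and `COC(=O)C#CC(F)(F)F`, and with labels the whole step is `C[N:9]=[N+:6]=[N-:3].COC(=O)[C:8]#[C:2]C(F)(F)F>>COC(=O)[c:8]1[n:9](C)[n:6][n:3][c:2]1C(F)(F)F`.

I read the atoms off the drawing. N9 carries the methyl group. N6 is the middle nitrogen, with the formal positive charge. N3 is the terminal nitrogen, with the formal negative charge. On the alkyne, C8 carries the ester group and C2 carries the trifluoromethyl group. N9 goes to C8 and N3 goes to C2, so a ring closes. I count its members in the product `COC(=O)c1c(C(F)(F)F)nnn1C`: three nitrogens and two carbons, a five-membered ring. The methyl-bearing nitrogen ends up next to the ester-bearing carbon. Good. I commit to that picture.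

Now I need an energy, and that needs a convention. For what comes next, the level is B3LYP-D3(BJ)/def2-SVP in the gas phase and the energies are given in electronic energy, unless something else is named; a barrier is counted from the separated molecules. The saddle point and the minima on both sides were optimised there. Every other level is a single point on those geometries.

What is open? How high is the barrier? How does the number differ when I go to another level? I take the other levels one by one and ask for the shift.

I begin with the hybrid that keeps the basis set: set against B3LYP-D3(BJ)/def2-SVP, PBE0-D3(BJ)/def2-SVP//B3LYP-D3(BJ)/def2-SVP moves the barrier, counted from the separated molecules, by 0.4 kcal/mol, which counts as about the same, both in electronic energy in the gas phase.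

Next, the range-separated level, again with that basis set: set against B3LYP-D3(BJ)/def2-SVP, ωB97X-D/def2-SVP//B3LYP-D3(BJ)/def2-SVP raises the barrier, counted from the separated molecules, by 3.6 kcal/mol, both in electronic energy in the gas phase.

Then the level with the other basis set: set against B3LYP-D3(BJ)/def2-SVP, M06-2X/def2-TZVP//B3LYP-D3(BJ)/def2-SVP raises the barrier, counted from the separated molecules, by 7.2 kcal/mol, both in electronic energy in the gas phase.

Those are the shifts. Now I want the barriers themselves. For this saddle point, the barrier in electronic energy above the separated molecules in the gas phase, always with the saddle point and the minima on both sides as optimised at B3LYP-D3(BJ)/def2-SVP, comes to 7.7 kcal/mol at B3LYP-D3(BJ)/def2-SVP, 14.9 kcal/mol at M06-2X/def2-TZVP, 7.3 kcal/mol at PBE0-D3(BJ)/def2-SVP and 11.4 kcal/mol at ωB97X-D/def2-SVP.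

One question is left. What does the ring closure give back? I keep the order of levels. At the geometry's own level the calculation finds a reaction energy in electronic energy between the separate, relaxed molecules of the two sides at B3LYP-D3(BJ)/def2-SVP in the gas phase that comes to -84.8 kcal/mol. The second entry is a reaction energy in electronic energy between the separate, relaxed molecules of the two sides at PBE0-D3(BJ)/def2-SVP//B3LYP-D3(BJ)/def2-SVP in the gas phase that comes to -94.2 kcal/mol. The third is a reaction energy in electronic energy between the separate, relaxed molecules of the two sides at ωB97X-D/def2-SVP//B3LYP-D3(BJ)/def2-SVP in the gas phase that comes to -91.7 kcal/mol. I close with a reaction energy in electronic energy between the separate, relaxed molecules of the two sides at M06-2X/def2-TZVP//B3LYP-D3(BJ)/def2-SVP in the gas phase that comes to -82.5 kcal/mol.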